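In `Clc1ccc(/[CH:9]=[S+:7]/[O-:5])cc1.C[C:4]#[C:1]C(F)F>>C[C:4]1=[C:1](C(F)F)[C@H:9](c2ccc(Cl)cc2)[S:7][O:5]1`, C9 of the sulfine carries one hydrogen and a benzene ring with chlorine para to the point of attachment, and it is joined by a double bond to S7, which bears O5; the drawing places a formal positive charge on S7 and a formal negative charge on O5. Both triple-bonded carbons of the alkyne are substituted: C4 carries a methyl group and C1 a difluoromethyl group. The step drawn here, read from left to right, is a 1,3-dipolar cycloaddition of a sulfine (a thiocarbonyl oxide) to an alkyne. The sulfine supplies three atoms to the new ring, C9, S7 and O5, with C9 and O5 as its two ends; the alkyne supplies two, C1 and C4. Two bonds form, each between an end of the sulfine and a carbon of the alkyne. C9-C1 joins the aryl-bearing carbon to the carbon with the difluoromethyl group, and O5-C4 joins the oxygen to the carbon with the methyl group. C9-S7 drops to a single bond, and C1-C4, a triple bond in the alkyne, stands as a double bond in the product. O5-S7 is drawn as a single bond on both sides, and the formal charges on S7 and O5 are gone from the drawing of the product. New in the product is a neutral five-membered ring of three carbons, one sulfur and one oxygen, in which S7 lies between C9 and O5. C9 is now a stereocentre, drawn as one configuration, and bears its hydrogen and the chlorophenyl ring. On geometries from B3LYP-D3(BJ)/def2-SVP throughout: electronic energies in the gas phase, with barriers from the complex of the two partners. The barrier of this step: 16.1 kcal/mol at B3LYP-D3(BJ)/def2-SVP; 21.4 kcal/mol at ωB97M-V/def2-TZVP; the move, +5.3 kcal/mol. Among the 45 steps of its class computed alike the median move is +6.8 kcal/mol; between +5.6 kcal/mol and +7.6 kcal/mol lie eight of ten: this step lies under the lower end of that span. A next step of this class computed alike: its barrier at B3LYP-D3(BJ)/def2-SVP plus the class's median, give or take 1.2 kcal/mol, is what to expect at ωB97M-V/def2-TZVP: it held in eight of ten or more of these steps. For this step the sum did not come within the allowance: 22.9 kcal/mol, 1.5 kcal/mol from its barrier at ωB97M-V/def2-TZVP; taken as it is, the barrier at B3LYP-D3(BJ)/def2-SVP misses that at ωB97M-V/def2-TZVP by 5.3 kcal/mol; this step is itself among the 45 steps counted.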